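Two bonds have to break in `C[C@@H]1[C@@H](CO)[C@H:1]2[C:2](=O)[O:7][C@@H:4]1[CH:8]=[CH:5]2>>O=[C:2]=[O:7].C[C@@H]1[C@@H](CO)[CH:1]=[CH:5][CH:8]=[CH:4]1`: C1-C2 and C4-O7. Both belong to the bridge of C2 and O7, which spans the ring carbons C1 and C4. On one side of the remaining six-membered carbocycle, C1 is joined to the carbon bearing the hydroxymethyl group, and C4 to the carbon bearing the methyl group. On the other side, C5 and C8 link C1 and C4 through a double bond. As drawn, C1-C5 rises to a double bond and C8-C4 rises to a double bond, while C5-C8 drops to a single bond. O7-C2 rises to a double bond in the departing carbon dioxide. As drawn, from left to right, this step is a retro-Diels-Alder loss of carbon dioxide from the bicyclic adduct of a 2-pyrone and an alkene.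

The saddle point and the minima on both sides were optimised at B3LYP-D3(BJ)/def2-SVP; every other level is a single point on those geometries. How high is the barrier at each level? What reaction energy does each level give? How far do the single-point barriers stand from the barrier at the level of the optimisation?

Energies are given in electronic energy at B3LYP-D3(BJ)/def2-SVP in the gas phase and a barrier is counted from the reactant at its lowest located minimum, unless something else is named. Reaching the saddle point takes a barrier that comes to 31.1 kcal/mol above the reactant at its lowest located minimum, in electronic energy at B3LYP-D3(BJ)/def2-SVP in the gas phase. Among the single points, the calculation next gives a barrier that comes to 37.2 kcal/mol above the reactant at its lowest located minimum, in electronic energy at M06-2X/6-311+G(d,p)//B3LYP-D3(BJ)/def2-SVP in the gas phase. The remaining single point yields a barrier that comes to 35.7 kcal/mol above the reactant at its lowest located minimum, in electronic energy at ωB97X-D/def2-TZVP//B3LYP-D3(BJ)/def2-SVP in the gas phase.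

The two sides of the step are the bicyclic reactant on the left and, on the right, carbon dioxide with the six-membered ring carrying its two double bonds. The step carries a -0.1 kcal/mol reaction energy between the separate, relaxed molecules of the two sides, in electronic energy at B3LYP-D3(BJ)/def2-SVP in the gas phase. The first single point gives a -0.5 kcal/mol reaction energy between the separate, relaxed molecules of the two sides, in electronic energy at M06-2X/6-311+G(d,p)//B3LYP-D3(BJ)/def2-SVP in the gas phase. Next comes a -3.9 kcal/mol reaction energy between the separate, relaxed molecules of the two sides, in electronic energy at ωB97X-D/def2-TZVP//B3LYP-D3(BJ)/def2-SVP in the gas phase.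

The barrier at the level of the optimisation now serves as the reference for each shift, taken in the same order of levels. From B3LYP-D3(BJ)/def2-SVP to M06-2X/6-311+G(d,p)//B3LYP-D3(BJ)/def2-SVP the barrier, counted from the reactant at its lowest located minimum, rises by 6.1 kcal/mol; both barriers are in electronic energy in the gas phase. For the second single point, from B3LYP-D3(BJ)/def2-SVP to ωB97X-D/def2-TZVP//B3LYP-D3(BJ)/def2-SVP the barrier, counted from the reactant at its lowest located minimum, rises by 4.6 kcal/mol; both barriers are in electronic energy in the gas phase.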